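The forecaster could see two structures, the bonds that change and the question asked. It could see no number of the calculation. The step before it is `FC(F)(F)c1cccc([N:8]=[N+:5]=[N-:1])c1.O=[N+]([O-])[CH:4]=[CH2:7]>>O=[N+]([O-])[C@@H:4]1[N:8](c2cccc(C(F)(F)F)c2)[N:5]=[N:1][CH2:7]1`.

The step drawn here, read from left to right, is a 1,3-dipolar cycloaddition of an azide to an alkene.

Partner A is `[N-:1]=[N+:5]=[N:8]c1cccc(C(F)(F)F)c1`, which bears N1, N5 and N8, and partner B is `[CH2:7]=[CH:4][N+](=O)[O-]`, which bears C4 and C7.

What does the drawing fix? N8 carries the aryl ring with its trifluoromethyl group, and N5 stands between N8 and N1. C4 carries the nitro group, and C7 is the methylene end of the double bond. N8-C4 and N1-C7 are new bonds, and the product is a five-membered ring of C4, N8, N5, N1 and C7.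

How should the two new bonds compare at the saddle point? The forecaster reasoned that the nitro group would deplete the alkene and that C7 would be its most electron-poor carbon. It mistook N1 for the most nucleophilic site of the azide and judged N8 to be less nucleophilic, though in an azide the nucleophilic end is the substituted nitrogen, here N8. The forecaster concluded that N1-C7 should be the shorter bond at the transition state, with N8-C4 longer.

Where should the saddle point lie along the path? The forecaster reasoned that the forming bonds would still be stretched and the pi systems only partly disrupted, so the transition state should be central.

What should the climb cost? The forecaster reasoned that the activated alkene would lower the barrier above the complex, and it thought the bending of the azide would offset part of that.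

Now the calculation. The optimised saddle point has a single imaginary frequency of 401i cm-1. Along the way, along the path the bonds change in one stage.

How long is the bond at the aryl nitrogen? The closed ring has N8-C4 measuring 1.43 Å at the product end of the path, and the saddle point has N8-C4 measuring 2.13 Å at the transition state. The forecast of 2.38 Å for N8-C4 is 0.25 Å longer than the calculated value.

And the bond at the methylene end? The closed ring has N1-C7 measuring 1.47 Å at the product end of the path, and the saddle point has N1-C7 measuring 2.01 Å at the transition state. The forecast of 2.08 Å for N1-C7 is 0.07 Å longer than the calculated value and counts as a hit.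

How far have the bonds come? Here by bond order is meant the Wiberg bond order in the IAO basis, by charge the IAO charge, at B3LYP-D3(BJ)/def2-SVP. The two new bonds show a bond order of 0.33 for N8-C4 at the transition state and a bond order of 0.44 for N1-C7. Along the nitrogen chain the calculation has a bond order of 1.40 for N8-N5 and a bond order of 2.07 for N1-N5. Between the alkene carbons stands a bond order of 1.48 for C4-C7. The two forming bonds have made 38% of their change in bond order on average. The blind forecast that the transition state would be central does not hold: the saddle point is early.

How do the frontier orbitals of the two partners face each other? The gap from the HOMO of partner B to the LUMO of partner A at B3LYP-D3(BJ)/def2-SVP, 6.7 eV, is larger than the gap from the HOMO of partner A to the LUMO of partner B at B3LYP-D3(BJ)/def2-SVP, 4.1 eV.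

What does reaching the saddle point cost each partner? From here on, energies are given in electronic energy at B3LYP-D3(BJ)/def2-TZVP//B3LYP-D3(BJ)/def2-SVP in the gas phase and a barrier is counted from the complex of the two partners, unless something else is named. The electronic distortion energy of partner A at B3LYP-D3(BJ)/def2-SVP in the gas phase, 23.0 kcal/mol, is larger than that of partner B, 7.9 kcal/mol. Against that stands an electronic interaction energy of -20.0 kcal/mol between the two distorted partners at the transition state at B3LYP-D3(BJ)/def2-SVP in the gas phase.

Where does the path end? The closed ring lies at a -17.7 kcal/mol reaction energy in electronic energy between the minima at the two ends of the path at B3LYP-D3(BJ)/def2-TZVP//B3LYP-D3(BJ)/def2-SVP in the gas phase.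

How high is the climb itself? With the saddle point and the minima on both sides kept as optimised at B3LYP-D3(BJ)/def2-SVP, the barrier in electronic energy above the complex of the two partners in the gas phase comes to 17.4 kcal/mol at B3LYP-D3(BJ)/def2-SVP, 21.3 kcal/mol at M06-2X/6-311+G(d,p), 21.7 kcal/mol at ωB97M-V/def2-TZVP, 20.6 kcal/mol at ωB97X-D/def2-SVP and 19.7 kcal/mol at B3LYP-D3(BJ)/def2-TZVP. The blind forecast of 16.5 kcal/mol for the barrier in electronic energy above the complex of the two partners at B3LYP-D3(BJ)/def2-TZVP//B3LYP-D3(BJ)/def2-SVP in the gas phase lies 3.2 kcal/mol under the calculated value. On the same geometries the more reliable ωB97M-V/def2-TZVP gives this step a reaction energy of -27.3 kcal/mol.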